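In `CC[C:8]1([C:1](=O)[N:2]=[N+:5]=[N-:3])CCCC1>>CC[C:8]1([N:2]=[C:1]=O)CCCC1.[N:5]#[N:3]`, C8-N2 forms, while C8-C1 and N2-N5 break.

As drawn, from left to right, this step is a Curtius rearrangement.

What stands on the left? A single molecule, an acyl azide built on a five-membered carbon ring. One ring carbon, C8, carries an ethyl group and the carbonyl carbon C1. C1 has a double bond to oxygen and a single bond to N2. The atoms N2, N5 and N3 make up the azide group, with a formal positive charge on N5 and a formal negative charge on N3.

What stands on the right? Two molecules. One is an isocyanate, in which N2 is bonded to the ring carbon C8 and the chain from N2 through C1 to oxygen is drawn with two double bonds. The other is dinitrogen, made of N5 and N3 alone, with no formal charge on either atom.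

Which other bonds differ in the drawing? C1-N2 rises to a double bond. N5-N3, drawn double in the azide group, rises to a triple bond.

What surrounds the reacting atoms on the right? C8 has N2, the ethyl group and its two ring neighbours as partners. N2 has C8 and C1. C1 has N2 and oxygen.

By reaction energy is meant the difference between the separate, relaxed molecules of the two sides; both levels are run on one set of geometries, from B3LYP-D3(BJ)/def2-SVP; the energies are electronic, in the gas phase.

This step's reaction energy reads -45.8 kcal/mol at B3LYP-D3(BJ)/def2-SVP and -51.2 kcal/mol at B3LYP-D3(BJ)/def2-TZVP: the reaction energy shifts by -5.4 kcal/mol.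

For this class (224 counted steps), the same change of level shifts the reaction energy by -4.8 kcal/mol in the median, by -5.4 kcal/mol to -4.5 kcal/mol in eight of ten; among those counted, this step lies at the lower end of that span.

As to a further step of the class, the class's rule gives that step's reaction energy at B3LYP-D3(BJ)/def2-TZVP as the one at B3LYP-D3(BJ)/def2-SVP less 4.8 kcal/mol, give or take 0.6 kcal/mol, that span's farthest reach from its median; such a margin covers the move from one level to the other and says nothing of the error left at the second.

For this step the rule yields -45.8 kcal/mol less 4.8 kcal/mol, that is -50.6 kcal/mol; at B3LYP-D3(BJ)/def2-TZVP the calculation gives -51.2 kcal/mol, a gap of 0.6 kcal/mol, inside the margin.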